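The drawing to read is `CN(C)c1ccc(/[CH:6]=[CH:2]/[CH2:8][O:7][C:5]#[N:1])cc1>>CN(C)c1ccc([C@H:6]([CH:2]=[CH2:8])[N:1]=[C:5]=[O:7])cc1`. C6 carries an aryl ring with a dimethylamino group para to the chain, and C6 is double-bonded to C2. C8 is a methylene end bonded to O7. O7 carries the cyano carbon C5, and N1 sits at the tip of that cyano group. As drawn, from left to right, this step is a [3,3]-sigmatropic rearrangement of an allylic cyanate or thiocyanate to an isocyanate or isothiocyanate. The drawing asks that N1-C6 forms and O7-C8 breaks. N1, C5, O7, C8, C2 and C6 make up a ring of six atoms at the transition state.

The forecaster pictured a polarized transition state. It reasoned that positive charge would build on the allyl fragment and negative charge on the cyanate fragment. It argued that the dimethylamino group should spread the positive charge at C6 through the ring. The forecaster concluded that the step should be easier than for a plain allyl cyanate. The forecaster judged the change from cyanate to isocyanate to be strongly favorable. It reasoned that the lost conjugation of the alkene with the aryl ring would work against that gain. The net step should stay clearly downhill.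

So how high is the climb? Unless the sentence names something else, read every energy as electronic energy at ωB97M-V/def2-TZVP on geometries from B3LYP-D3(BJ)/def2-SVP in the gas phase and every barrier as measured from the reactant at its lowest located minimum. The calculation gives a barrier of 15.7 kcal/mol at ωB97M-V/def2-TZVP//B3LYP-D3(BJ)/def2-SVP in the gas phase, in electronic energy, above the reactant at its lowest located minimum. The blind forecast of 18.0 kcal/mol for the barrier in electronic energy above the reactant at its lowest located minimum at ωB97M-V/def2-TZVP//B3LYP-D3(BJ)/def2-SVP in the gas phase came out 2.3 kcal/mol too high.

Now the kind of energy, for the same saddle point. With zero-point energy included, the climb comes to a barrier of 14.5 kcal/mol at ωB97M-V/def2-TZVP//B3LYP-D3(BJ)/def2-SVP in the gas phase, in electronic energy with zero-point energy, above the reactant at its lowest located minimum. Enthalpy gives a barrier of 14.2 kcal/mol at ωB97M-V/def2-TZVP//B3LYP-D3(BJ)/def2-SVP in the gas phase, in enthalpy, above the reactant at its lowest located minimum. Harmonic free energy gives a barrier of 15.8 kcal/mol at ωB97M-V/def2-TZVP//B3LYP-D3(BJ)/def2-SVP in the gas phase, in free energy (harmonic, 1 atm), above the reactant at its lowest located minimum. On a molar standard state, the harmonic treatment has a barrier of 15.8 kcal/mol at ωB97M-V/def2-TZVP//B3LYP-D3(BJ)/def2-SVP in the gas phase, in free energy (harmonic, 1 M), above the reactant at its lowest located minimum.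

The treatment of low modes after Grimme gives each vibration an entropy between that of a harmonic oscillator and that of a free rotor, closer to the rotor the softer the vibration, while zero-point energy and enthalpy stay harmonic. That treatment yields a barrier of 15.1 kcal/mol at ωB97M-V/def2-TZVP//B3LYP-D3(BJ)/def2-SVP in the gas phase, in free energy (low modes after Grimme, 1 atm), above the reactant at its lowest located minimum.

Now the method. With the saddle point and the minima on both sides kept as optimised at B3LYP-D3(BJ)/def2-SVP, the barrier in electronic energy above the reactant at its lowest located minimum in the gas phase comes to 10.5 kcal/mol at B3LYP-D3(BJ)/def2-SVP, 11.7 kcal/mol at B3LYP/6-31G(d), 14.5 kcal/mol at PBE0-D3(BJ)/def2-SVP, 14.9 kcal/mol at ωB97X-D/def2-TZVP and 15.7 kcal/mol at ωB97M-V/def2-TZVP.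

Solvent comes last. With the first solvent, the barrier, counted from the reactant at its lowest located minimum, falls by 5.2 kcal/mol on the way from the gas phase into a conductor-like polarizable continuum model of acetonitrile, at B3LYP-D3(BJ)/def2-SVP, in electronic energy. Turning to the other solvent, the barrier, counted from the reactant at its lowest located minimum, falls by 2.6 kcal/mol on the way from the gas phase into a conductor-like polarizable continuum model of toluene, at B3LYP-D3(BJ)/def2-SVP, in electronic energy.

The path ends with a -21.3 kcal/mol reaction energy at ωB97M-V/def2-TZVP//B3LYP-D3(BJ)/def2-SVP in the gas phase, in electronic energy, between the minima at the two ends of the path. The step also shows a -22.8 kcal/mol reaction energy at ωB97M-V/def2-TZVP//B3LYP-D3(BJ)/def2-SVP in the gas phase, in electronic energy, between the reactant and the product, each at its lowest located minimum. The blind forecast of -16.0 kcal/mol for the reaction energy in electronic energy between the reactant and the product, each at its lowest located minimum at ωB97M-V/def2-TZVP//B3LYP-D3(BJ)/def2-SVP in the gas phase came out 6.8 kcal/mol too high.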